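Notes to self, ring closure step: `COC[C:2](=[O:4])[N-:8][N+:6]#[C:7]c1ccccc1>>COC[c:2]1[o:4][c:7](-c2ccccc2)[n:6][n:8]1`. Read the drawing first. C2 carries the methoxymethyl chain and a double bond to O4, and it is joined to N8, which bears the formal negative charge. N8 is joined to N6, which bears the formal positive charge, and N6 is triple-bonded to C7. The phenyl ring sits on C7. The product is a five-membered ring.

The step drawn here, read from left to right, is a ring closure of an N-acyl nitrile imine to a 1,3,4-oxadiazole.

As drawn, one bond forms, C7-O4, and no bond breaks. The rest of the chain has to reorganise around that closure. For everything below, by bond order is meant the Wiberg bond order in the IAO basis, by charge the IAO charge, at B3LYP-D3(BJ)/def2-SVP.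

Open questions, then. How close are O4 and C7 at the transition state? How far has the new bond come there? What do C7-N6, C2-O4 and N8-C2 look like at that point? Does charge shift on the two atoms that meet? And how high is the climb?

Distance comes first. The optimised saddle point, with a single imaginary frequency of 197i cm-1, has C7-O4 measuring 2.30 Å at the transition state. The ring at the end of the step has C7-O4 measuring 1.36 Å at the product end of the path.

Now the new bond itself. The calculation has a bond order of 0.22 for C7-O4 at the transition state, and C7-O4 has made 17% of its change in bond order. This is an early transition state. The neighbouring bonds at that point are a bond order of 2.21 for C7-N6 at the transition state, a bond order of 1.62 for C2-O4 and a bond order of 1.24 for N8-C2. Along the path the bonds change in one stage.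

Charges next. The oxygen end of the new bond is O4 with a charge of -0.47 e at the reactant end of the path, and then O4 with a charge of -0.45 e at the transition state. The carbon end is C7 with a charge of 0.10 e at the reactant end of the path, and then C7 with a charge of 0.19 e at the transition state.

That leaves the energies. Convention for these notes: barriers are counted from the minimum at the reactant end of the path; unless something else is named they are given in electronic energy, in the gas phase, at PBE0-D3(BJ)/def2-SVP//B3LYP-D3(BJ)/def2-SVP. The climb to the saddle point comes out as a barrier in electronic energy above the minimum at the reactant end of the path at PBE0-D3(BJ)/def2-SVP//B3LYP-D3(BJ)/def2-SVP in the gas phase that comes to 7.0 kcal/mol.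

Where does the step end? The two ends of the path are separated by a -35.9 kcal/mol reaction energy in electronic energy between the minima at the two ends of the path at PBE0-D3(BJ)/def2-SVP//B3LYP-D3(BJ)/def2-SVP in the gas phase.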